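I start from the drawing and read it left to right: `Cl[C:1]#[N+:2][N-:3]c1ccccc1.c1cc([C:7]#[CH:8])co1>>Cl[c:1]1[n:2][n:3](-c2ccccc2)[c:7](-c2ccoc2)[cH:8]1`. The forecaster pictured one ring closing in a single step. As drawn, from left to right, this step is a 1,3-dipolar cycloaddition of a nitrile imine to an alkyne. Partner A is `Cl[C:1]#[N+:2][N-:3]c1ccccc1`, which bears C1, N2 and N3, and partner B is `[CH:8]#[C:7]c1ccoc1`, which bears C7 and C8.

Now I go through the structures atom by atom. Partner A is a chain of three atoms, C1, N2 and N3. C1 carries the chlorine. N3 carries the phenyl ring and is drawn with the negative charge, while N2 is drawn with the positive one. On partner B, C7 carries the furan ring. C8 is the terminal alkyne carbon and still holds its hydrogen. Two bonds form, C1-C8 and N3-C7. I commit to that connection. The new ring holds C1, N2, N3, C7 and C8. The chlorine, the phenyl ring and the furan ring all stay on it as substituents.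

What would someone expect from these structures alone? The forecaster reasoned that the phenyl ring on N3 would spread the negative charge and steady partner A. It reasoned that this would raise the barrier slightly. The furan ring on C7 should conjugate with the triple bond and narrow the orbital gap. The forecaster concluded that the interaction would be decent. The forecaster guessed a figure for the barrier above the complex of the two partners.

Then the lengths. The forecaster argued that the larger orbital coefficients would sit on C1 and C8. It expected C1-C8 to be the shorter bond at the transition state, because that pairing should dominate and C8 was the open terminus. N3-C7 should be the longer one, between the phenyl-bearing nitrogen and the furan-bearing carbon. The forecaster guessed a length for each.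

Then the look of the transition state. The step should release a great deal of energy as the new ring forms. The forecaster inferred that the transition state would be early.

I have the guesses in front of me. I check them one at a time.

I need an energy scale now. What follows is electronic energy at ωB97M-V/def2-TZVP on geometries from B3LYP-D3(BJ)/def2-SVP in the gas phase, with each barrier counted from the complex of the two partners, wherever nothing else is named. How many stages does the path have? The path runs in one stage. Its saddle point has a single imaginary frequency of 242i cm-1.

How high is the climb? In the calculation, level after level on the same structures (the saddle point and the minima on both sides, from B3LYP-D3(BJ)/def2-SVP), the barrier in electronic energy above the complex of the two partners in the gas phase reads 6.0 kcal/mol at B3LYP-D3(BJ)/def2-SVP, 9.5 kcal/mol at M06-2X/6-311+G(d,p), 10.1 kcal/mol at M06-2X/def2-TZVP, 9.9 kcal/mol at ωB97X-D/def2-TZVP and 9.4 kcal/mol at ωB97M-V/def2-TZVP. The blind forecast of 12.0 kcal/mol for the barrier in electronic energy above the complex of the two partners at ωB97M-V/def2-TZVP//B3LYP-D3(BJ)/def2-SVP in the gas phase came out 2.6 kcal/mol too high.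

I move on to the geometry, and I take one bond at a time. Now C1-C8. The optimised structure has a C1-C8 distance of 2.36 Å at the transition state. The forecast of 2.20 Å for C1-C8 came out 0.16 Å too short. For scale, the path closes with a C1-C8 distance of 1.41 Å at the product end of the path.

Now the other new bond. The saddle point carries an N3-C7 distance of 2.75 Å at the transition state. The forecast of 2.50 Å for N3-C7 came out 0.25 Å too short. Again for scale, the path closes with an N3-C7 distance of 1.38 Å at the product end of the path.

What does it cost to reach that shape? The price on one side is 6.0 kcal/mol of electronic energy to distort partner A into its transition-state shape at B3LYP-D3(BJ)/def2-SVP in the gas phase. On the other side it is 2.7 kcal/mol of electronic energy to distort partner B into its transition-state shape at B3LYP-D3(BJ)/def2-SVP in the gas phase. Against those costs stands an electronic interaction energy of -10.4 kcal/mol between the two distorted partners at the transition state at B3LYP-D3(BJ)/def2-SVP in the gas phase.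

And the whole step, from end to end? I read a reaction energy of -109.4 kcal/mol at ωB97M-V/def2-TZVP//B3LYP-D3(BJ)/def2-SVP in the gas phase, in electronic energy, between the minima at the two ends of the path.

Now I turn from energies to the electrons. The charges are IAO charges and the bond orders are of Wiberg's kind, in the IAO basis, at B3LYP-D3(BJ)/def2-SVP. For the two new bonds I find C1-C8 with a bond order of 0.20 at the transition state and N3-C7 with a bond order of 0.09. Among the bonds already drawn I read N2-N3 with a bond order of 1.43, C1-N2 with a bond order of 2.02 and C8-C7 with a bond order of 2.63.

I check the charges at the two carbons that meet. The calculation pairs C1 with a charge of -0.14 e at the reactant end of the path with C1 with a charge of -0.06 e at the transition state. Across from it stands C8 with a charge of -0.22 e at the reactant end of the path, beside C8 with a charge of -0.22 e at the transition state.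

How do the two new bonds run against each other? Along the path N3-C7 lags behind C1-C8. Of the stretching of the two forming bonds in the imaginary mode, C1-C8 makes up 76%. The saddle point has a synchronicity of 0.66 at the transition state.

How far along is the step at that point? C1-C8 stands at 15% of its change in bond order at the transition state, and N3-C7 stands at 7% of its change in bond order. The two forming bonds have made 11% of their change in bond order on average. The blind forecast that the transition state would be early holds: the transition state is early.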